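`[cH:2]1[cH:9][n:6][n:8][cH:5][n:11]1.[CH2:1]=[CH2:4]>>[CH:2]1=[N:11][C@@H:5]2[N:8]=[N:6][C@H:9]1[CH2:1][CH2:4]2`

`[cH:2]1[cH:9][n:6][n:8][cH:5][n:11]1.CC(C)C[CH:4]=[CH2:1]>>CC(C)C[C@@H:4]1[C@@H:5]2[N:8]=[N:6][C@@H:9]([CH:2]=[N:11]2)[CH2:1]1`

One class holds both reactions shown: taken from left to right as drawn, either one is a Diels-Alder reaction of an azine with an alkene or allene.

A single group separates the two reactions: C4 of the alkene bears a hydrogen atom in the hydrogen member and an isobutyl group in the isobutyl member. In both members the left-hand side holds two molecules: the six-membered azine ring with the atoms C2, C9, N6, N8, C5 and N11, and the alkene with its double bond C1-C4. The right-hand side holds one molecule, a bridged bicycle in which C5 and C9 are linked by three bridges of two atoms each: N6 and N8, C2 and N11, C1 and C4. Two bonds stand on the right that have no counterpart on the left, C9-C1 and C5-C4, and no link between two atoms of the left-hand side is gone. C1-C4 drops to a single bond. The ring bonds C9-N6, N8-C5, C2-C9 and C5-N11 each drop to a single bond as well. N6-N8 rises to a double bond, and C2-N11 rises to a double bond. The isobutyl group stands directly on an atom whose bonds change: on the left on the alkene carbon C4, on the right on C4 as a bridge atom bonded to C5 and C1.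

For both members the reaction energy is taken between the separate, relaxed molecules of the two sides, right-hand side less left-hand side; the four reaction energies are electronic energies, computed for the gas phase; structures are not part of the comparison: reactants and products are those optimised at B3LYP-D3(BJ)/def2-SVP for both levels; a difference of 1.0 kcal/mol or less is too close to call; above that, the lower reaction energy is the more negative or less positive one.

Taken at M06-2X/def2-TZVP, the reaction energy is -19.3 kcal/mol in the hydrogen member's case and -17.0 kcal/mol in the isobutyl member's; the two differ by 2.3 kcal/mol, with the hydrogen member the lower.

At ωB97M-V/def2-TZVP, -21.1 kcal/mol is computed as the reaction energy of the hydrogen member, -19.6 kcal/mol as that of the isobutyl member; the difference comes to 1.5 kcal/mol, and the lower value belongs to the hydrogen member.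

The difference, the isobutyl member's reaction energy less the hydrogen member's, is what a formal exchange would cost or give: the isobutyl member's reaction forwards together with the hydrogen member's backwards.

The step from M06-2X/def2-TZVP to ωB97M-V/def2-TZVP changes the reaction energy of the hydrogen member by -1.8 kcal/mol and that of the isobutyl member by -2.6 kcal/mol; the difference was +2.3 kcal/mol and becomes +1.5 kcal/mol: a change of 0.8 kcal/mol.

For this class the count runs over 319 pairs, which draw on 277 reactions: by size, reaction energies shift by 2.9 kcal/mol in the median and differences change by 0.3 kcal/mol; eight in ten differences change by no more than 0.7 kcal/mol; for the 234 pairs that can be ranked at M06-2X/def2-TZVP, the ranking at ωB97M-V/def2-TZVP is the same in 206, reversed in none and too close to call in 28; this pair is one of the pairs counted for the class.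

Looking ahead to the next pair of this class, estimate the difference at ωB97M-V/def2-TZVP by the one at M06-2X/def2-TZVP; eight times out of ten the two lie within 0.7 kcal/mol; the ranking is kept in 206 of 234 ranked pairs; one reaction energy alone shifts by 2.9 kcal/mol in the median, at least double the 0.3 kcal/mol of a difference; agreement between the two settings is counted; the accuracy of either level is a separate matter.

Held against that rule, this pair's difference changes by 0.8 kcal/mol, outside the rule's 0.7 kcal/mol; the hydrogen member stays the lower member, at M06-2X/def2-TZVP and at ωB97M-V/def2-TZVP.

How often such an estimate holds was counted on some computed cases of the class; for further cases it may hold less often.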